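The bonds to be made in `C1COC([C:2]#[N+:9][S-:3])O1.Fc1cccc([CH:7]=[O:6])c1>>Fc1cccc([C@H:7]2[C:2](C3OCCO3)=[N:9][S:3][O:6]2)c1` are C2-C7 and S3-O6, and nothing in the drawing comes apart completely. On the left, C2 carries the dioxolane ring and is triply bonded to N9, which bears a formal positive charge, while S3 on N9 bears the formal negative charge. The aldehyde carbon C7 carries the fluorophenyl group and is doubly bonded to O6. C2-N9 is drawn triple on the left and double on the right, and C7-O6 drops to a single bond. On the right, the atoms C2, N9, S3, O6 and C7 make up a five-membered ring, and the formal charges are gone. The step drawn here, read from left to right, is a 1,3-dipolar cycloaddition of a nitrile sulfide to a carbonyl group. This way round is one of two ways in which these two partners could add; calculation alone does not settle which way such partners take in an experiment.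

The saddle point of this step and the minima on both sides were optimised at B3LYP-D3(BJ)/def2-SVP, and every other level here is a single point on those geometries. How high does the saddle point lie above the separated molecules at the level of the optimisation? What do B3LYP/6-31G(d) and ωB97M-V/def2-TZVP give on the same structures, and what reaction energy belongs to each level?

Unless something else is named, barriers are counted from the separated molecules and given in electronic energy, in the gas phase, at B3LYP-D3(BJ)/def2-SVP. The calculation finds a barrier of 11.3 kcal/mol in electronic energy above the separated molecules at B3LYP-D3(BJ)/def2-SVP in the gas phase. The first single point on these structures yields a barrier of 22.2 kcal/mol in electronic energy above the separated molecules at B3LYP/6-31G(d)//B3LYP-D3(BJ)/def2-SVP in the gas phase. The second single point yields a barrier of 15.5 kcal/mol in electronic energy above the separated molecules at ωB97M-V/def2-TZVP//B3LYP-D3(BJ)/def2-SVP in the gas phase.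

The other end of the step is the product `Fc1cccc([C@@H]2OSN=C2C2OCCO2)c1`. For this product the optimisation level brings a reaction energy of -18.6 kcal/mol in electronic energy between the separate, relaxed molecules of the two sides at B3LYP-D3(BJ)/def2-SVP in the gas phase. Next comes a reaction energy of -7.8 kcal/mol in electronic energy between the separate, relaxed molecules of the two sides at B3LYP/6-31G(d)//B3LYP-D3(BJ)/def2-SVP in the gas phase. The last entry for the product is a reaction energy of -29.7 kcal/mol in electronic energy between the separate, relaxed molecules of the two sides at ωB97M-V/def2-TZVP//B3LYP-D3(BJ)/def2-SVP in the gas phase.

Each single-point barrier can now be set beside the barrier at the level of the optimisation. From B3LYP-D3(BJ)/def2-SVP to B3LYP/6-31G(d)//B3LYP-D3(BJ)/def2-SVP the barrier, counted from the separated molecules, rises by 10.9 kcal/mol; both barriers are in electronic energy in the gas phase. For the second single-point level, from B3LYP-D3(BJ)/def2-SVP to ωB97M-V/def2-TZVP//B3LYP-D3(BJ)/def2-SVP the barrier, counted from the separated molecules, rises by 4.2 kcal/mol; both barriers are in electronic energy in the gas phase.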